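The bonds to be made and broken, named by their atom labels, can be read from the labelled reaction `O=[N+]([O-])c1ccc([C:8]2=[CH:1][C@H:7]3O[C@@H:2]2[CH:6]=[CH:9]3)cc1>>O=[N+]([O-])c1ccc(-[c:8]2[cH:1][cH:7]o[cH:2]2)cc1.[CH:9]#[CH:6]`. As drawn, from left to right, this step is a retro-Diels-Alder loss of an alkyne from a 7-oxanorbornadiene to a furan. In the reactant, C7 and C2 are the two bridgehead carbons, and each bears one hydrogen. Three bridges join them. One is a single oxygen atom. The second runs through C1 and C8, the third through C9 and C6, and each of these two carbon bridges holds one drawn double bond. C1 bears one hydrogen. C8 bears the molecule's one substituent, a benzene ring joined through one of its carbons and carrying a nitro group in the para position. C6 and C9 bear one hydrogen each. The nitro group has a formal positive charge on nitrogen and a formal negative charge on one oxygen, and none of its bonds changes. Two bonds break: C7-C9 breaks and C2-C6 breaks. No new bond forms between atoms that are drawn apart in the reactant. The remaining changes are changes of bond order within the two fragments. C7-C1 rises to a double bond, C8-C2 rises to a double bond, and C1-C8 drops to a single bond. C6-C9 rises to a triple bond. What is new on the one side is a furan ring, with the oxygen between C7 and C2 and the nitrophenyl group on C8, two bonds from that oxygen. What is new on the other side is ethyne, with one hydrogen on each of C6 and C9. Barriers from the reactant at its lowest located minimum, in electronic energy, in the gas phase, on geometries optimised at B3LYP-D3(BJ)/def2-SVP. This step's barrier is 36.7 kcal/mol at B3LYP-D3(BJ)/def2-SVP and 35.1 kcal/mol at B3LYP-D3(BJ)/def2-TZVP: it moves by -1.6 kcal/mol. For that change the class's median is -1.6 kcal/mol over 153 steps computed alike; eight of ten lie between -2.4 kcal/mol and -1.2 kcal/mol; this step lies inside that span. What to allow for on a next step of this class computed alike: 0.8 kcal/mol around the barrier at B3LYP-D3(BJ)/def2-SVP with the class's median added, as in eight of ten or more of these steps. For this step the sum is 35.1 kcal/mol and the barrier at B3LYP-D3(BJ)/def2-TZVP 35.1 kcal/mol: 0.0 kcal/mol apart, within the allowance.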